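Bonds to make and break, by atom label, are what I want out of `Br[C:7]#[N+:9][O-:2].c1coc([CH:4]=[O:3])n1>>Br[C:7]1=[N:9][O:2][C@H:4](c2ncco2)[O:3]1`. As drawn, from left to right, this step is a 1,3-dipolar cycloaddition of a nitrile oxide to a carbonyl group. Two bonds form: C7-O3 joins the nitrile carbon to the carbonyl oxygen, and O2-C4 joins the oxide oxygen to the carbonyl carbon. None breaks outright on the drawing. O3-C4 is the aldehyde's carbonyl bond and drops to a single bond. C7-N9 is drawn triple on the left and double on the right. The left partner is a bromonitrile oxide: C7 carries the bromine, N9 the formal plus charge and O2 the formal minus charge, and the product as drawn carries neither charge. The other partner is an oxazole with the aldehyde group on the ring carbon between ring oxygen and ring nitrogen; C4 is the aldehyde carbon, with one hydrogen on it. The product has a new ring of five atoms: C7, N9, O2, C4 and O3. In it C4 holds hydrogen, O2, O3 and the oxazole, and is drawn as a stereocentre with one configuration. A solvent model enters by single points alone, on the geometries optimised in the gas phase; barriers are heights above the separated molecules; every barrier here is an electronic energy at B3LYP-D3(BJ)/def2-SVP. This step's barrier is 8.7 kcal/mol in the gas phase and 10.1 kcal/mol in a conductor-like polarizable continuum model of toluene, and the shift is +1.4 kcal/mol. Looking at all 72 counted steps of this class, this change of medium moves the barrier by +1.5 kcal/mol in the median; +1.2 kcal/mol to +1.9 kcal/mol covers eight of ten steps; this step is one of the counted; it lies within that span. Should a further step of the class come up, the barrier in the conductor-like model of toluene is estimated as the one in the gas phase plus 1.5 kcal/mol, the margin being 0.4 kcal/mol, the farthest that the span runs from its median; the margin tells how well the one medium's barrier can stand in for the other's, nothing on the continuum model's accuracy. Taking this step as the case, 8.7 kcal/mol plus 1.5 kcal/mol is 10.2 kcal/mol; the barrier computed in the conductor-like model of toluene is 10.1 kcal/mol, and that leaves 0.1 kcal/mol, inside the margin; had nothing been added, 1.4 kcal/mol would lie between the two.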